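The bonds to be made and broken are read from the labelled reaction `COC(=O)[C:5](C#N)=[N+:6]=[N-:9].C1CC[C:3](=[S:7])C1>>COC(=O)[C@:5]1(C#N)[N:6]=[N:9][C:3]2(CCCC2)[S:7]1`. As drawn, from left to right, this step is a 1,3-dipolar cycloaddition of a diazo compound to a thiocarbonyl group. C5-S7 and N9-C3 are the two new bonds, one joining the diazo carbon to sulfur, the other joining the terminal diazo nitrogen to the thiocarbonyl carbon. No pair of bonded atoms comes apart in the drawing; C5-N6 drops to a single bond, and S7-C3 drops to a single bond. On the left stands an open-chain diazo compound, a methyl ester in which C5 carries the ester carbonyl carbon, a cyano group and the chain of N6 and N9. N6 bears the formal positive charge and N9 the formal negative charge. The other reactant is cyclopentanethione, a ring of five carbons in which C3 carries S7 by a double bond and is flanked by two methylene groups of the ring. Neither C5 nor C3 carries a hydrogen. On the right stands one molecule with no formal charges, a spiro compound. Its new five-membered ring runs through C5, N6, N9, C3 and S7, and it contains two nitrogens and one sulfur. C3 is the spiro atom, shared between this ring and the five-carbon ring, and it bears S7, N9 and the two methylene groups. C5 bears S7, N6, the ester group and the cyano group. These four differ, and the drawing gives C5 one configuration. The comparison is of electronic energies in the gas phase; a reaction energy is the difference between the separate, relaxed molecules of the two sides; both levels are run on one set of geometries, from B3LYP-D3(BJ)/def2-SVP. The reaction energy of this step is -7.3 kcal/mol at B3LYP/def2-SVP, -17.2 kcal/mol at B3LYP-D3(BJ)/def2-SVP; the shift is -9.9 kcal/mol. Within the class, over 71 counted steps, the median shift is -8.1 kcal/mol and eight of ten fall between -9.5 kcal/mol and -6.2 kcal/mol; this step is among those counted and lies under that span. For a further step in this class, the class's rule gives that step's reaction energy at B3LYP-D3(BJ)/def2-SVP as the one at B3LYP/def2-SVP less 8.1 kcal/mol, give or take 1.9 kcal/mol (how far that span reaches from its median); what the margin covers is the shift's spread among the counted steps, not the error of either level. For this step the rule yields -7.3 kcal/mol less 8.1 kcal/mol, that is -15.4 kcal/mol, against -17.2 kcal/mol at B3LYP-D3(BJ)/def2-SVP; the difference, 1.8 kcal/mol, is inside the margin; a step beyond the span's end nearer the median can still lie inside the margin, which is the span's longer side.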